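`COc1cc([CH:3]=[O:4])c(OCc2ccnc3cccnc23)cn1.[RuH:1]<-1<-2<-3<-4<-5<-6([O]CC[NH:5]6C)<-[cH]6[cH]5[cH]1[cH]4[cH]2[cH]36`

A: Our organic partner is a methoxypyridine aldehyde, with C3 carrying O4 and a naphthyridinylmethoxy arm on the neighbouring ring carbon, and it meets a ruthenium hydride complex: `COc1cc([CH:3]=[O:4])c(OCc2ccnc3cccnc23)cn1.[RuH:1]<-1<-2<-3<-4<-5<-6([O]CC[NH:5]6C)<-[cH]6[cH]5[cH]1[cH]4[cH]2[cH]36>>COc1cc([CH2:3][OH:4])c(OCc2ccnc3cccnc23)cn1.[Ru:1]<-1<-2<-3<-4<-56(<-[cH]7[cH]5[cH]4[cH]1[cH]2[cH]37)[O]CC[N:5]6C`

A: Where is the aldehyde held at the outset?

B: The two molecules lie together as one complex at the start and at the end. In the starting complex Ru1 bears benzene and an amino alkoxide. H1 sits on Ru1, while N5 carries H5 and a methyl group.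

A: And what is the change?

B: What happens here is the reduction of a carbonyl group by a ruthenium hydride and the amine bound beside it. In the drawing C3-H1 and O4-H5 form, and Ru1-H1 and N5-H5 break.

A: How was it followed?

B: The neural network potential OrbMol v2 gave energies and geometries. The aromatic ring on C3 points away from the ring ligand of Ru1, and the opposite arrangement was not computed. This is one step of the cycle, from a complex treated as formed.

A: Was a forecast made for this step?

B: The forecaster was given the drawing, the kind of step, the method and a note on the starting form, but no number. The forecaster judged the hydride on Ru1 strongly activated, with benzene and the alkoxide oxygen both good donors to the metal. It reasoned that the proton on N5, held by a coordinated amine, was fairly acidic and already suited to a hydrogen bond with O4. It expected a pre-organised complex at the start, and hence a small barrier counted from that bound minimum. It expected hydride and proton to move in one asynchronous step, with the hydride leading and the proton following late. It reasoned that C3 was unhindered, though the electron-donating groups on the ring took a little from its electrophilicity. It expected mild exothermicity, as an aldehyde is readily reduced and the product alcohol stays hydrogen-bonded to the basic amido nitrogen. It judged the saddle point early to central, with Ru1-H1 only modestly stretched and C3-H1 still long.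

A: And the calculation itself?

B: OrbMol v2 aims to copy ωB97M-V/def2-TZVPD, and a small network taught at this level on like steps corrected its electronic energies. Zero-point energy is left out of the electronic energies, and a hydrogen moves in this step. The scale is gas-phase electronic energy, from the first minimum. The path passes over a saddle point 9.2 kcal/mol above the start. Only one starting conformer and arrangement of the partners was followed. Counted from the start, the final form is 3.7 kcal/mol lower.

A: What does the top look like?

B: At the transition state the hydride lies nearer to carbon than to the metal but still bridges both, and the proton is on the move. At the top C3-H1 reads 1.19 Å, while at the top Ru1-H1 is 1.94 Å. O4-H5 comes to 1.35 Å at the top, and N5-H5 is 1.16 Å at the top. O4-C3 measures 1.33 Å at the top. At the top Ru1-N5 comes to 2.10 Å. The angle Ru1-H1-C3 measures 150° at the top. The angle N5-H5-O4 measures 170° at the top. No bond lengths are given for the start and the end, as too few were checked.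

A: Is it one saddle point all the way?

B: A stop on the way, at an ion pair in which only the hydride has moved, is not ruled out by this method, and it would mean a second saddle point.

A: How did the forecast fare?

B: The forecast of 7.0 kcal/mol for the barrier came out 2.2 kcal/mol too low. On end minus start the forecaster offered -3.0 kcal/mol, which is 0.7 kcal/mol too high. The forecast of 1.62 Å for C3-H1 at the saddle point turned out 0.43 Å too long. The guess for Ru1-H1 at the saddle point, 1.70 Å, turned out 0.24 Å too short.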